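Problem. Take the step `N=[C:6]=[CH2:8].[H]/N=[C:5]1/CC[C:9]1=O>>[H]/N=[C:5]1/CC[C:9](=O)[CH2:8]/[C:6]1=N\[H]`, in which a two-carbon cumulene unit is set into a four-membered ring. How high is the barrier, and where between reactants and product does the transition state stand? The convention for the answer: energies are given in electronic energy at B3LYP-D3/TZVP in the gas phase, unless something else is named, and a barrier is counted from the separate reactants, each as the data set optimised it on its own. The energies are the RGD1 data set's own, at B3LYP-D3/TZVP; the set assigned the saddle point to this reaction with a trained classifier and reports no path followed from it at a DFT level; bond orders and charges are ours, at B3LYP-D3(BJ)/def2-SVP on the data set's geometries.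

Solution. I read the structures before anything else. The ring reactant `[H]/N=[C:5]1/CC[C:9]1=O` has four ring carbons; C5 carries the imine nitrogen, C9 carries the carbonyl oxygen, and the two are ring neighbours. The other reactant, `N=[C:6]=[CH2:8]`, is a chain of three heavy atoms, with the methylene carbon C8 at one end and C6 in the middle, doubly bonded to both neighbours. In the product `[H]/N=[C:5]1/CC[C:9](=O)[CH2:8]/[C:6]1=N\[H]` the ring has six atoms, and C8 and C6 stand between C9 and C5. Reading off the drawings, C8-C9 forms, C6-C5 forms, and C9-C5 breaks. C8-C6 drops to a single bond. The four reacting atoms make a ring of four at the saddle point.

What kind of saddle point is that? The forecaster reasoned that C8 would act as the electron-rich end of the cumulene and would attack the carbonyl carbon C9. It reasoned that C6 would be bonded by C5 only as the ring bond loosens. From this it expected C8-C9 to be partly made at the saddle point, with C9-C5 stretched but still holding and a little shorter than the new bond.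

Now the geometry. The saddle point shows 1.66 Å for C8-C9 and 2.52 Å for C6-C5 and 1.89 Å for C9-C5 at the transition state. The guess that C9-C5 would be a little shorter than C8-C9 did not hold: it is the longer of the two. On the new bond: the forecast of 2.05 Å for C8-C9 came out 0.39 Å too long. On the ring bond: the forecast of 2.00 Å for C9-C5 came out 0.11 Å too long, which counts as a hit.

A word on terms: by bond order is meant the Wiberg bond order in the IAO basis, by charge the IAO charge, at B3LYP-D3(BJ)/def2-SVP on the data set's geometries. On how far each bond has come: C8-C9 has made 76% of its change in bond order at the transition state, and C9-C5 has made 44% of its change in bond order. The second new bond is the one to note for later: C6-C5 has made 13% of its change in bond order. The bond inside the cumulene shows up as C8-C6 with a bond order of 1.17. The charges at the two cumulene carbons come out as a charge of -0.35 e on C8 and a charge of 0.35 e on C6. Averaged over the bonds, the three forming and breaking bonds have made 44% of their change in bond order on average, and the transition state is central.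

How high, then? The forecaster argued that opening the small ring and turning cumulated double bonds into ordinary ones should make the product strongly preferred. It thought the same ring opening should make the stretch of C9-C5 cheaper than in an ordinary carbon-carbon bond. It also judged that breaking one bond and making two in a single constrained geometry would be demanding. The calculation gives a barrier of 44.3 kcal/mol in electronic energy at B3LYP-D3/TZVP in the gas phase (above the separate reactants, each as the data set optimised it on its own). On that number: the blind forecast of 33.0 kcal/mol for the barrier in electronic energy at B3LYP-D3/TZVP in the gas phase (above the separate reactants, each as the data set optimised it on its own) came out 11.3 kcal/mol too low. For the balance between the two sides the calculation gives a reaction energy of -51.2 kcal/mol in electronic energy at B3LYP-D3/TZVP in the gas phase (between the molecules of the two sides, each as the data set optimised it on its own). For the way back it gives a reverse barrier of 95.5 kcal/mol in electronic energy at B3LYP-D3/TZVP in the gas phase (above the product as the data set optimised it on its own).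

In short: a barrier of 44.3 kcal/mol in electronic energy at B3LYP-D3/TZVP in the gas phase (above the separate reactants, each as the data set optimised it on its own); a central transition state.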